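Which end of the dipole in `C=[N+]=[N-]` goes to which alkene carbon of `O=C(C1=CCCC1)C(F)(F)F`?

Good question, and the drawing alone gets us quite a way. Label the atoms to begin with: `[CH2:1]=[N+:7]=[N-:6]` and `O=C(C(F)(F)F)[C:4]1=[CH:3]CCC1`. In the first molecule C1 is a methylene carbon bonded to the central nitrogen N7, and N6 is the terminal nitrogen. In the second, the alkene sits in a five-membered carbon ring. C4 bears the trifluoroacetyl group, with its carbonyl carbon joined directly to the alkene and the trifluoromethyl group on the far side of that carbonyl. C3 bears a hydrogen and a ring methylene. The two alkene carbons differ and the two ends of the dipole differ, so there are two ways to lay one across the other.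

Each way closes a new five-membered ring, with one new carbon-carbon bond and one new carbon-nitrogen bond. In the trifluoroacetyl-bearing carbon at carbon path, `[CH2:1]=[N+:7]=[N-:6].O=C(C(F)(F)F)[C:4]1=[CH:3]CCC1>>O=C(C(F)(F)F)[C@:4]12CCC[C@H:3]1[N:6]=[N:7][CH2:1]2`, C1-C4 forms and N6-C3 forms. In the trifluoroacetyl-bearing carbon at nitrogen path, `[CH2:1]=[N+:7]=[N-:6].O=C(C(F)(F)F)[C:4]1=[CH:3]CCC1>>O=C(C(F)(F)F)[C@@:4]12CCC[C@@H:3]1[CH2:1][N:7]=[N:6]2`, C1-C3 forms and N6-C4 forms. On both paths C4-C3 drops to a single bond, and C1-N7 drops to a single bond as well.

Before any calculation, what might one say? The forecaster reasoned that the trifluoroacetyl group would drain electron density from C3. It expected C3 to be the electrophilic site. The forecaster assumed that C1 would be the nucleophilic end of the dipole and that N6 would be the electron-poor end. It expected the best orbital match to pair C1 with C3 and N6 with C4. The forecaster argued that a bond from C1 to C4 would push the methylene of the dipole next to the carbonyl, and that the slim terminal nitrogen would tolerate that position far better. The forecaster expected that the trifluoroacetyl-bearing carbon at nitrogen path would have the lower barrier. It guessed a size for the gap as well.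

Unless something else is named, an energy here is an electronic energy at ωB97M-V/def2-TZVP on geometries from B3LYP-D3(BJ)/def2-SVP in the gas phase and a barrier is counted from the separated molecules. On the direction, the blind forecast that the trifluoroacetyl-bearing carbon at nitrogen path would have the lower barrier holds: the barrier in electronic energy above the separated molecules at ωB97M-V/def2-TZVP//B3LYP-D3(BJ)/def2-SVP in the gas phase on the trifluoroacetyl-bearing carbon at nitrogen path, 8.9 kcal/mol, is lower than that on the trifluoroacetyl-bearing carbon at carbon path, 13.1 kcal/mol. The blind forecast of 4.0 kcal/mol for the gap by which the trifluoroacetyl-bearing carbon at nitrogen path would lie below the other, both barriers taken in electronic energy above the separated molecules at ωB97M-V/def2-TZVP//B3LYP-D3(BJ)/def2-SVP in the gas phase, came out 0.2 kcal/mol too small, which counts as a hit.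

Where does that leave the fork? The trifluoroacetyl-bearing carbon at nitrogen path is favoured over the trifluoroacetyl-bearing carbon at carbon path, of the paths computed, and the barrier in electronic energy above the separated molecules at ωB97M-V/def2-TZVP//B3LYP-D3(BJ)/def2-SVP in the gas phase of the trifluoroacetyl-bearing carbon at carbon path lies 4.2 kcal/mol above that of the trifluoroacetyl-bearing carbon at nitrogen path.

Now let us look inside the two transition states. In both, the reacting atoms form a ring of five atoms, and the carbonyl group on C4 is s-cis. How far have the new bonds come at each one? By bond order is meant the Wiberg bond order in the IAO basis, by charge the IAO charge, at B3LYP-D3(BJ)/def2-SVP. Looking at the path that joins C1 to C4, C1-C4 has made 31% of its change in bond order at the transition state of the trifluoroacetyl-bearing carbon at carbon path, and N6-C3 has made 39% of its change in bond order. On the path that joins C1 to C3, C1-C3 has made 41% of its change in bond order at the transition state of the trifluoroacetyl-bearing carbon at nitrogen path, and N6-C4 has made 17% of its change in bond order. Comparing the two new bonds on that path, at the transition state of the trifluoroacetyl-bearing carbon at nitrogen path, C1-C3 is further along than N6-C4. As for the position along the reaction, the transition state is early in both paths.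

Next come the charges on the four atoms that carry the new bonds, beginning with the two ends of the dipole. The charge on C1 at the transition state of the trifluoroacetyl-bearing carbon at nitrogen path, -0.27 e, and that at the transition state of the trifluoroacetyl-bearing carbon at carbon path, -0.26 e, are about the same, and the charge on N6 at the transition state of the trifluoroacetyl-bearing carbon at nitrogen path, -0.05 e, is more positive than that at the transition state of the trifluoroacetyl-bearing carbon at carbon path, -0.08 e. On the alkene side, the trifluoroacetyl-bearing carbon at carbon path shows -0.08 e on C4 at the transition state of the trifluoroacetyl-bearing carbon at carbon path and -0.10 e on C3. The other path shows -0.09 e on C3 at the transition state of the trifluoroacetyl-bearing carbon at nitrogen path and -0.11 e on C4.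

And the products? The reaction energy in electronic energy between the separate, relaxed molecules of the two sides at ωB97M-V/def2-TZVP//B3LYP-D3(BJ)/def2-SVP in the gas phase on the trifluoroacetyl-bearing carbon at nitrogen path, -35.5 kcal/mol, and that on the trifluoroacetyl-bearing carbon at carbon path, -36.4 kcal/mol, are about the same.

A second pair of barriers stands beside these: the barrier in electronic energy above the separated molecules at B3LYP-D3(BJ)/def2-SVP in the gas phase on the trifluoroacetyl-bearing carbon at nitrogen path, 4.8 kcal/mol, is lower than that on the trifluoroacetyl-bearing carbon at carbon path, 8.9 kcal/mol.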